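`Cn1[cH:1][cH:9][cH:5][c:7]1O`

One bond has to be made in this step, C1-C7, and none is broken outright. In `Cn1[cH:1][cH:9][cH:5][c:7]1O` the atoms C1 and C7 are the two ring carbons bonded to the methylated nitrogen, and C7 carries the hydroxyl group. Joining them across the five-membered ring gives `CN1[C@@H:1]2[CH:9]=[CH:5][C@:7]12O`, a bicyclic product in which a three-membered ring made of the nitrogen, C1 and C7 shares the new bond with a four-membered carbon ring made of C1, C9, C5 and C7. The remaining ring bonds are redrawn in the same step. C1-C9 drops to a single bond, C9-C5 rises to a double bond, and C5-C7 drops to a single bond. The whole change is written as `Cn1[cH:1][cH:9][cH:5][c:7]1O>>CN1[C@@H:1]2[CH:9]=[CH:5][C@:7]12O`.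

The saddle point and the minima on both sides of it were optimised at B3LYP-D3(BJ)/def2-SVP, and every other level treated below is a single point on those structures. Two questions are then open. How high is the barrier of this ring closure? How far does the number depend on the level at which it is evaluated? The convention comes before any energy: the level is B3LYP-D3(BJ)/def2-SVP in the gas phase and the energies are given in electronic energy, unless something else is named; a barrier is counted from the minimum at the reactant end of the path.

The shifts are taken up ahead of the barriers themselves, beginning with the dispersion correction. Here, at B3LYP-D3(BJ)/def2-SVP, in electronic energy, the D3(BJ) dispersion term moves the barrier, counted from the minimum at the reactant end of the path, by 0.1 kcal/mol, which counts as about the same. Next comes a level with another functional and another basis set: set against B3LYP-D3(BJ)/def2-SVP, M06-2X/def2-TZVP//B3LYP-D3(BJ)/def2-SVP lowers the barrier, counted from the minimum at the reactant end of the path, by 1.3 kcal/mol, both in electronic energy in the gas phase. For the remaining level, set against B3LYP-D3(BJ)/def2-SVP, ωB97M-V/def2-TZVP//B3LYP-D3(BJ)/def2-SVP lowers the barrier, counted from the minimum at the reactant end of the path, by 3.0 kcal/mol, both in electronic energy in the gas phase.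

The absolute values can now be set out in the same order of levels. For the closure of the bicycle, keeping the structures of the saddle point and of the minima on both sides as B3LYP-D3(BJ)/def2-SVP gave them, the barrier in electronic energy above the minimum at the reactant end of the path in the gas phase is 99.8 kcal/mol at B3LYP-D3(BJ)/def2-SVP, 99.7 kcal/mol at B3LYP/def2-SVP, 98.5 kcal/mol at M06-2X/def2-TZVP and 96.8 kcal/mol at ωB97M-V/def2-TZVP.

The reaction energies complete the case, again level by level. The geometry's own level yields a 79.4 kcal/mol reaction energy in electronic energy between the minima at the two ends of the path at B3LYP-D3(BJ)/def2-SVP in the gas phase. With the dispersion term left out, the result is a 79.2 kcal/mol reaction energy in electronic energy between the minima at the two ends of the path at B3LYP/def2-SVP//B3LYP-D3(BJ)/def2-SVP in the gas phase. The next single points give a 74.6 kcal/mol reaction energy in electronic energy between the minima at the two ends of the path at M06-2X/def2-TZVP//B3LYP-D3(BJ)/def2-SVP in the gas phase. The final entry of the series is a 73.9 kcal/mol reaction energy in electronic energy between the minima at the two ends of the path at ωB97M-V/def2-TZVP//B3LYP-D3(BJ)/def2-SVP in the gas phase.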